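Look at the two molecules on the left, `FC(F)[CH2:9][OH:8]` and `COc1ccccc1[C:1](C(F)F)=[O:2]`, and start with what sits on the reacting atoms. In the alcohol, C9 carries a difluoromethyl group and H9, and O8 carries H8. In the ketone, C1 also carries a difluoromethyl group, along with a benzene ring that has a methoxy group on the ring carbon next to the one bonded to C1, and O2 is doubly bonded to C1. What stands on the right? The whole step is drawn as `FC(F)[CH2:9][OH:8].COc1ccccc1[C:1](C(F)F)=[O:2]>>FC(F)[CH:9]=[O:8].COc1ccccc1[C@@H:1](C(F)F)[OH:2]`.

The step drawn here, read from left to right, is an uncatalysed transfer of two hydrogens from an alcohol to a carbonyl group.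

Which bonds must change? Read them off the drawing: H9-C1 forms and H8-O2 forms; H9-C9 breaks and O8-H8 breaks. C9-O8 rises to a double bond, and C1-O2 drops to a single bond.

The saddle point of this step and the minima on both sides were optimised at B3LYP-D3(BJ)/def2-SVP, and every further level you meet here is a single point on those structures. So you have two open questions. How high is the barrier, and how far does that number differ from level to level?

Energies are given in electronic energy at B3LYP-D3(BJ)/def2-SVP in the gas phase and a barrier is counted from the separated molecules, unless something else is named. On that footing the calculation finds a barrier that comes to 20.2 kcal/mol in electronic energy above the separated molecules at B3LYP-D3(BJ)/def2-SVP in the gas phase. For the step as a whole you have a reaction energy of 5.2 kcal/mol in electronic energy between the separate, relaxed molecules of the two sides at B3LYP-D3(BJ)/def2-SVP in the gas phase.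

Now take the next basis set, with B3LYP-D3(BJ)/def2-TZVP. Here the saddle point comes out with a barrier that comes to 27.7 kcal/mol in electronic energy above the separated molecules at B3LYP-D3(BJ)/def2-TZVP//B3LYP-D3(BJ)/def2-SVP in the gas phase. The two sides are then separated by a reaction energy of 5.7 kcal/mol in electronic energy between the separate, relaxed molecules of the two sides at B3LYP-D3(BJ)/def2-TZVP//B3LYP-D3(BJ)/def2-SVP in the gas phase. What is the shift? Set against B3LYP-D3(BJ)/def2-SVP, B3LYP-D3(BJ)/def2-TZVP//B3LYP-D3(BJ)/def2-SVP raises the barrier, counted from the separated molecules, by 7.5 kcal/mol; both barriers are in electronic energy in the gas phase.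

And with a second functional on that basis set, M06-2X/def2-TZVP? There you meet a barrier that comes to 30.3 kcal/mol in electronic energy above the separated molecules at M06-2X/def2-TZVP//B3LYP-D3(BJ)/def2-SVP in the gas phase. Beside it stands a reaction energy of 5.2 kcal/mol in electronic energy between the separate, relaxed molecules of the two sides at M06-2X/def2-TZVP//B3LYP-D3(BJ)/def2-SVP in the gas phase. One last question: what is the shift this time? Set against B3LYP-D3(BJ)/def2-SVP, M06-2X/def2-TZVP//B3LYP-D3(BJ)/def2-SVP raises the barrier, counted from the separated molecules, by 10.1 kcal/mol; both barriers are in electronic energy in the gas phase.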